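The formyl member: `C[S@:8]([CH2:9][C:7](C=O)=[CH2:2])=[O:4]>>C[S:8][O:4][CH2:2][C:7](C=O)=[CH2:9]`

The 3-nitrophenyl member: `C[S@:8]([CH2:9][C:7](c1cccc([N+](=O)[O-])c1)=[CH2:2])=[O:4]>>C[S:8][O:4][CH2:2][C:7](c1cccc([N+](=O)[O-])c1)=[CH2:9]`

Read from left to right, both reactions drawn here are of one class: each is a [2,3]-sigmatropic rearrangement of an allylic sulfoxide or selenoxide (the Mislow-Evans type).

The single change between the two structures is the group on C7: a formyl group in the formyl member, a 3-nitrophenyl group in the 3-nitrophenyl member. Each reactant is an allylic sulfoxide. S8 carries a methyl group, a double bond to O4 and the methylene carbon C9, and it is drawn as a stereocentre. C9 is bonded to C7, and C7 is double-bonded to the terminal methylene carbon C2.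

The bond changes are the same in both members: C2-O4 forms and C9-S8 breaks. C7-C9 rises to a double bond, while C2-C7 and S8-O4 each drop to a single bond.

C7 is the middle carbon of the allyl unit. It neither gains nor loses a neighbour, and it stands next to both C2, which gains the bond to O4, and C9, which loses the bond to S8. The formyl group is attached to C7 through its carbonyl carbon. The 3-nitrophenyl group is attached through a ring carbon, with the nitro group meta to that carbon.

Each product is an allylic sulfenate ester: the methyl group on S8, S8 singly bonded to O4, O4 bonded to C2, and C7 carrying its group and a double bond to the terminal methylene carbon C9.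

Each structure is the one optimised at B3LYP-D3(BJ)/def2-SVP, whatever the level of its energy; gaps of 1.0 kcal/mol or less are left uncalled; for either member a barrier is the height above the reactant at its lowest located minimum; the barriers are given in electronic energy, in the gas phase. The formyl member comes to a barrier of 13.2 kcal/mol at B3LYP/def2-SVP, the 3-nitrophenyl member to one of 14.6 kcal/mol: the two lie 1.4 kcal/mol apart, and the formyl member has the lower barrier. At B3LYP-D3(BJ)/def2-SVP the calculation gives 13.2 kcal/mol for the formyl member and 12.7 kcal/mol for the 3-nitrophenyl member: 0.5 kcal/mol apart, and so too close to call. The formyl member's barrier moves by 0.0 kcal/mol from B3LYP/def2-SVP to B3LYP-D3(BJ)/def2-SVP, the 3-nitrophenyl member's by -1.9 kcal/mol; the gap between the two, counted as the 3-nitrophenyl member's barrier less the formyl member's, changes from +1.4 kcal/mol to -0.5 kcal/mol, by 1.9 kcal/mol. Across 155 counted pairs of 130 reactions in this class, a gap moves by 0.7 kcal/mol in the median where a barrier moves by 0.8 kcal/mol (sizes alone), and by 1.6 kcal/mol or less in eight pairs of ten; where the gap is called at B3LYP/def2-SVP, in 98 pairs, the order holds at B3LYP-D3(BJ)/def2-SVP in 84, turns in none and is too close to call in 14; this pair is among those counted. When a further pair of the class is taken up, the gap at B3LYP-D3(BJ)/def2-SVP is estimated as the gap at B3LYP/def2-SVP, plus or minus 1.6 kcal/mol in eight cases of ten; the barriers themselves move somewhat further: 0.8 kcal/mol in the median against 0.7 kcal/mol, less than twice as far; these numbers are on the change of level alone, not on how true either level is. This pair's own move of the gap, 1.9 kcal/mol, lies beyond the 1.6 kcal/mol that covers eight cases of ten; the pair's order, called at B3LYP/def2-SVP, comes too close to call at B3LYP-D3(BJ)/def2-SVP.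

How often such an estimate holds was counted on some computed cases of the class; for further cases it may hold less often.

A basis as small as def2-SVP describes oxidised sulfur poorly. On the same geometries the more reliable ωB97M-V/def2-TZVP gives barriers of 24.2 kcal/mol for the formyl member and 25.2 kcal/mol for the 3-nitrophenyl member.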